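Reactant end of the path, nothing has begun to change yet, and everything I need at this point is in the drawing: `C[C@:9]1(C(N)=O)[CH:3]=[CH:4][CH2:7]1>>C/[C:9](C(N)=O)=[CH:3]/[CH:4]=[CH2:7]`. As drawn, from left to right, this step is an electrocyclic ring opening of a cyclobutene.

Left side, atom by atom. The reactant has a four-membered ring of carbons, made up of C9, C3, C4 and C7. C3 and C4 share the one ring double bond, and each carries a single hydrogen. C7 is a methylene carbon, joined to C4 on one side and to C9 on the other. C9 is the quaternary carbon of the ring: its ring neighbours are C3 and C7, and its other two substituents are a methyl group and a primary carboxamide group. Those four substituents all differ, and the drawing gives C9 a defined configuration. Listing what sits on the reacting atoms is quick: methyl and carboxamide both on C9, one hydrogen each on C3 and C4, two hydrogens on C7, and nothing else. So the two carbons of the bond that goes are very different as drawn: C9 has both groups, C7 has hydrogens alone.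

Right side. The same four carbons now make an open chain, running from C7 as a terminal methylene through C4 and C3 to C9. C9 still holds its methyl group and its carboxamide group, but it is now an alkene carbon and no longer a stereocentre. The product is a conjugated diene with both groups on the far carbon of the chain from C7.

Bookkeeping for the step. C9-C7 breaks, and it is the one bond lost. No bond forms between atoms that were unbonded in the reactant. The other three changes sit on bonds that already exist. C9-C3 rises to a double bond. C4-C7 rises to a double bond. C3-C4 drops to a single bond. Going round the ring, then, all four ring bonds are involved in this one step, while the bonds from C9 to its methyl and carboxamide groups stay as drawn. Counting double bonds among the four reacting carbons: one on the left, two on the right.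

Energies are electronic, at B3LYP-D3(BJ)/def2-SVP in the gas phase, counted from the minimum at the reactant end of the path; how far a bond has come means the share made of its change in Wiberg bond order between the path's two ends. 30.8 kcal/mol is the barrier, -8.9 kcal/mol the reaction energy. The saddle point has C9-C7 at 2.20 Å (bond order 0.52). 49%: so far the breaking bond has come at the saddle point; over 210 steps of the class, computed alike, the median is 45%, and the middle eight tenths run from 41% to 49%: this step lies at the upper edge of that span, within a point of its end. Cut in two at their median reaction energy, -9.5 kcal/mol, these steps part so: the more downhill half has its saddle points at a median of 46%, the other half at 43%: 3 points apart, the more downhill half the further along, but step by step no tie bears it out (a correlation of +0.08 between reaction energy and progress): in this class the two halves do not part clearly; this step is of the less downhill half. Three classes, computed alike and ordered by their median reaction energies, each with that median and, behind it, the median of how far the bonds have come at its saddle points: 145 steps of the kind a 1,3-dipolar cycloaddition of an azide to an alkyne: -66.6 kcal/mol, 22%; 32 steps of the kind a cycloreversion of a primary ozonide to a carbonyl oxide and a carbonyl compound: -10.1 kcal/mol, 54%; this step's own class, 210 steps: -9.5 kcal/mol, 45%. Eight of ten or more of the steps of this step's class keep within 4 points of its median; allow for as much on a next step of the class.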